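At the reactant end of the path stand a pyrone ring and an alkyne that bears one bromine, and the whole step as drawn is `O=c1o[cH:3][c:1](C(F)(F)F)[cH:9][cH:5]1.Br[C:2]#[CH:7]>>O=C1O[C@@H:3]2[C:1](C(F)(F)F)=[CH:9][C@H:5]1[C:2](Br)=[CH:7]2`.

The step drawn here, read from left to right, is a Diels-Alder reaction of a 2-pyrone with an alkyne.

The pyrone ring has six members: C3, C1, C9, C5, the carbonyl carbon and the ring oxygen. C3 sits next to the ring oxygen and C5 next to the carbonyl carbon, and each of the two carries one hydrogen. The trifluoromethyl group stands on C1, between C3 and C9. In the alkyne, C2 bears the bromine and C7 bears the hydrogen.

Two bonds form as drawn: C5-C2 and C3-C7. The bromine-bearing carbon thus joins C5, and the other alkyne carbon joins C3. In the drawn product C3 and C5 are bridgeheads with three bridges between them: one through C1 and C9, one through C7 and C2, and one through the ring oxygen and the carbonyl carbon. C9-C1 rises to a double bond. C5-C9 drops to a single bond. C1-C3 drops to a single bond. C2-C7 drops from a triple to a double bond.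

For the bonds along the way, the bond orders are of Wiberg's kind, in the IAO basis. Barriers are counted from the complex of the two partners; unless something else is named they are given in electronic energy, in the gas phase, at B3LYP-D3(BJ)/def2-SVP.

The atoms to look at are the pair C5 and C2 and the pair C3 and C7. The point at 3% of the stretch of the path in which the bonds change has an electronic energy at B3LYP-D3(BJ)/def2-SVP in the gas phase of 14.3 kcal/mol above the complex of the two partners, with 2.72 Å for C5-C2 (bond order 0.05), 2.53 Å for C3-C7 (0.07).

Where does the transition state lie? The transition state comes at 36% of the stretch of the path in which the bonds change.

How far have the two forming bonds come at the transition state? The two forming bonds have made 31% of their change in bond order at the transition state, on average: by that measure (under 40% early, over 60% late) it is early; where it lies on the way, in per cent of the stretch, is another measure.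

How high is the transition state? The calculation gives a barrier in electronic energy above the complex of the two partners at B3LYP-D3(BJ)/def2-SVP in the gas phase that comes to 24.7 kcal/mol. Beside it stands a barrier in electronic energy above the complex of the two partners at ωB97M-V/def2-TZVP//B3LYP-D3(BJ)/def2-SVP in the gas phase that comes to 27.5 kcal/mol.

The path has a single stage.

Beyond the transition state, the atoms to look at are once again C5 and C2, and C3 and C7. The point at 95% of the stretch of the path in which the bonds change has an electronic energy at B3LYP-D3(BJ)/def2-SVP in the gas phase of 23.4 kcal/mol below the complex of the two partners, with 1.70 Å for C5-C2 (bond order 0.89), 1.59 Å for C3-C7 (0.94).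

At 95% of that stretch the path is not yet at its end: the energy there lies 14.5 kcal/mol above the minimum at the product end of the path. The step shows a reaction energy of -37.9 kcal/mol in electronic energy between the minima at the two ends of the path at B3LYP-D3(BJ)/def2-SVP in the gas phase.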